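Student: Take `C[C:5]1=[N:7][C:4](=O)[N:8](C)C1>>C[C:5]1([N:7]=[C:4]=O)C[N:8]1C`: what has to change in this step, how far and which way is its barrier corrected between two kinds of energy, and what margin should I keep on a further step of this sort?

Tutor: N8-C5 has to be made and N8-C4 has to be broken. The steps of one class all share one pattern of changing bonds between the same elements; in this step a carbon-nitrogen bond forms, a carbon-nitrogen bond breaks, a carbon-nitrogen single bond becomes a double bond and a carbon-nitrogen double bond becomes a single bond; the members are steps that start from one molecule, taken from a public data set and computed anew. The sorting looks at the changing bonds and at which of them share an atom, at nothing beyond in the molecule; the members hold up to 10 non-hydrogen atoms. The reactant is a five-membered ring of C5, N7, C4, N8 and one methylene carbon. C5 carries a methyl group and is double-bonded to N7, which has only its two ring neighbours. C4 stands between N7 and N8 and carries a carbonyl oxygen. N8 carries a methyl group of its own. C5 and N8 are linked through the methylene carbon, and N8-C5 forms directly between them. C4 and N8 are ring neighbours, and the ring opens where N8-C4 breaks. C5-N7 drops to a single bond and C4-N7 rises to a double bond. At the saddle point the reacting atoms C5, N7, C4 and N8 form a ring of four atoms. New in the product, `C[N:8]1C[C:5]1(C)[N:7]=[C:4]=O`, is a three-membered ring of C5, N8 and the methylene carbon. C5 now bears the methyl group and, through N7, an isocyanate group, with C4 double-bonded to both N7 and the oxygen.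

In this class one molecule passes through the saddle point; its barriers here are measured from the minimum at the reactant end of the path, at B3LYP-D3(BJ)/def2-SVP, gas phase, on that level's own geometries and harmonic frequencies. The zero-point energy is the vibrational energy left at absolute zero; the saddle point's share less the starting point's is added to the electronic barrier. This step's barrier goes from 67.3 kcal/mol in electronic energy to 65.4 kcal/mol with zero-point energy: by -1.9 kcal/mol. -1.6 kcal/mol is the median correction over 99 of the class's steps, and -2.5 kcal/mol to -0.8 kcal/mol holds four in five of them; the step told here lies inside that range. The rule to carry over: electronic barrier less 1.6 kcal/mol gives the barrier with zero-point energy, within 0.9 kcal/mol for at least four in five counted steps. Checked on this step itself: 65.7 kcal/mol from the rule, 65.4 kcal/mol from the calculation, a distance of 0.3 kcal/mol, inside the margin.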